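In `C/[CH:6]=[CH:7]/[CH2:5][SiH2:8]c1ccccc1>>C[C@H:6]([CH:7]=[CH2:5])[SiH2:8]c1ccccc1`, the bond to make is Si8-C6 and the bond to break is Si8-C5. As drawn, from left to right, this step is a 1,3-silyl shift of an allylsilane.

What does the reactant carry at these atoms? The reactant is `C/[CH:6]=[CH:7]/[CH2:5][SiH2:8]c1ccccc1`. Si8 stands on C5, a methylene carbon whose other carbon neighbour is C7. Beyond C5, silicon bears two hydrogens and a phenyl ring, and these three substituents stay on Si8 through the step.

Where is the double bond at the start? It joins C7 to C6, and so it lies one atom along the chain from C5. C7 bears one hydrogen. C6 bears one hydrogen and a methyl group, and that methyl group is drawn trans to C5 across the double bond.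

What happens to the carbon frame? C5-C7 rises to a double bond and C7-C6 drops to a single bond. Each of the three chain carbons keeps its hydrogens, and neither structure carries a formal charge. The atoms of the reactant are the atoms of the product, so the two molecules are isomers.

What is new in the product? The product is `[CH2:5]=[CH:7][C@@H:6](C)[SiH2:8]c1ccccc1`. Its new bond joins silicon to C6, which now bears the methyl group, one hydrogen, Si8 and C7: four different substituents, with the configuration as drawn. C7 and C5 now make up a terminal vinyl group.

The geometries come from B3LYP-D3(BJ)/def2-SVP; the barriers, electronic energies in the gas phase, count from the reactant at its lowest located minimum. Between M06-2X/def2-TZVP and ωB97M-V/def2-TZVP this step's barrier moves by +1.3 kcal/mol: from 44.8 kcal/mol to 46.1 kcal/mol. That move has a median of +1.5 kcal/mol in its class (138 steps computed alike) and runs from +1.1 kcal/mol to +2.0 kcal/mol in eight of ten: this step lies inside that span. The barrier at M06-2X/def2-TZVP with the class's median added came within 0.5 kcal/mol of the barrier at ωB97M-V/def2-TZVP in eight of ten or more of these steps: allow for as much on a next step of the class. For this step the sum is 46.3 kcal/mol and the barrier at ωB97M-V/def2-TZVP 46.1 kcal/mol: 0.2 kcal/mol apart, within the allowance; without the median added the miss is 1.3 kcal/mol; this step is itself among the 138 steps counted.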